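At the reactant end of the path stand two separate molecules, `[O-][N+]#CC1CC1` and `C#CCOC`, and the step as drawn is `C1CC1[C:3]#[N+:8][O-:7].COC[C:5]#[CH:6]>>COC[c:5]1[o:7][n:8][c:3](C2CC2)[cH:6]1`. As drawn, from left to right, this step is a 1,3-dipolar cycloaddition of a nitrile oxide to an alkyne.

In the molecule on the left, C3 carries a cyclopropane ring and is triply bonded to N8. N8 bears a positive formal charge and is bonded to O7, which bears a negative formal charge. In the molecule on the right, C5 and C6 are joined by a triple bond. C6 is the terminal carbon and carries one hydrogen, while C5 carries a methylene group that leads through an ether oxygen to a methyl group. Nothing links the two molecules at this end of the path.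

Comparing the two sides of the drawing, two bonds must form: C3-C6 joins the carbon bearing the cyclopropane ring to the terminal alkyne carbon, and O7-C5 joins the oxygen to the inner alkyne carbon. As drawn, no bond breaks. The ring in the product has five atoms: C3, N8, O7, C5 and C6. In that ring, O7 stands next to C5, N8 stands next to C3, and C6 bridges C3 and C5. The cyclopropane ring sits on C3, the ether side chain sits on C5, and the hydrogen stays on C6.

Two conventions apply to the numbers that come next. What follows is electronic energy at B3LYP-D3(BJ)/def2-SVP in the gas phase wherever nothing else is named, with each barrier counted from the complex of the two partners. The bond orders are of Wiberg's kind, in the IAO basis.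

Where does the transition state lie? The transition state lies at 22% of the stretch of the path in which the bonds change. The atoms to look at there are the ends of the two new bonds, C3 with C6 and O7 with C5: 22% into the stretch of the path in which the bonds change, the electronic energy at B3LYP-D3(BJ)/def2-SVP in the gas phase stands at 13.6 kcal/mol above the complex of the two partners; C3-C6 is 2.20 Å long (bond order 0.26), O7-C5 is 2.38 Å long (0.18).

How high is the barrier at this saddle point? The calculation gives a barrier in electronic energy above the complex of the two partners at B3LYP-D3(BJ)/def2-SVP in the gas phase that comes to 13.6 kcal/mol. Beside it stands a barrier in electronic energy above the complex of the two partners at ωB97M-V/def2-TZVP//B3LYP-D3(BJ)/def2-SVP in the gas phase that comes to 16.2 kcal/mol.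

How far have the two new bonds come at the saddle point? The two forming bonds have made 18% of their change in bond order at the transition state, on average: by that measure (under 40% early, over 60% late) it is early; where it lies on the way, in per cent of the stretch, is another measure. Along the path the bonds change in one stage.

What do C3-C6 and O7-C5 look like past the saddle point? 75% into the stretch of the path in which the bonds change, the electronic energy at B3LYP-D3(BJ)/def2-SVP in the gas phase stands at 32.3 kcal/mol below the complex of the two partners; C3-C6 is 1.54 Å long (bond order 1.05), O7-C5 is 1.81 Å long (0.79).

At 75% of that stretch the path is not yet at its end: the energy there lies 45.8 kcal/mol above the minimum at the product end of the path. The step has a -78.1 kcal/mol reaction energy in electronic energy between the minima at the two ends of the path at B3LYP-D3(BJ)/def2-SVP in the gas phase.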